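`C[C:9](C)=[C:2]=O.C[C:3]#[C:4]Br`

Notes to self on this one. Two methyl groups sit on C9 of the ketene `C[C:9](C)=[C:2]=O`, and C9 is doubly bonded to C2, which carries the oxygen. The alkyne `C[C:3]#[C:4]Br` has a methyl group on C3 and a bromine on C4, with C3 and C4 joined by the triple bond. None of these four carbons carries a hydrogen, and no species here has a formal charge. Written out, the step is `C[C:9](C)=[C:2]=O.C[C:3]#[C:4]Br>>C[C:9]1(C)[C:2](=O)[C:3](C)=[C:4]1Br`. The step drawn here, read from left to right, is a [2+2] cycloaddition of a ketene with an alkyne to a cyclobutenone.

Ketene side: C2 has two neighbours as drawn, C9 and the oxygen, and it takes on a third. C9 has three neighbours, its two methyl carbons and C2, and it takes on a fourth. Alkyne side: C3 has its methyl carbon and C4, C4 has the bromine and C3, and each takes on one partner from the ketene. Two bonds form. C2-C3 is a new bond joining the ketene carbon that carries the oxygen to the alkyne carbon that carries the methyl group. C9-C4 is a new bond joining the dimethyl carbon to the alkyne carbon that carries the bromine. C9-C2 drops to a single bond. C3-C4 drops from a triple to a double bond. The carbon-oxygen double bond and the carbon-bromine bond are drawn the same on both sides, and the two reactants combine one to one into a single product.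

The product is `C[C:3]1=[C:4](Br)[C:9](C)(C)[C:2]1=O`, and what is new in it is a four-membered ring. In that ring C9 now bears two methyl groups and four carbon neighbours, C2 is a ketone carbon, and the ring double bond has a methyl group at C3 and bromine at C4.

In this class two molecules meet at the saddle point; level, geometries and harmonic frequencies: B3LYP-D3(BJ)/def2-SVP; ideal gases, 298.15 K, 1 atm each; barriers count from the separated molecules. A Gibbs free energy of activation adds to the electronic barrier the changes in zero-point energy, thermal enthalpy and, times minus the temperature, entropy. This reaction's barrier: 20.0 kcal/mol in electronic energy, 31.4 kcal/mol in free energy; the correction is +11.4 kcal/mol. The entropy term alone comes to +11.5 kcal/mol: at the saddle point two molecules move as one unit, and free motion has turned into vibration. Four in five of 70 counted reactions of the class show a correction from +10.2 kcal/mol to +13.6 kcal/mol, median +11.9 kcal/mol; here it lies inside that range. For a further reaction of the class: its electronic barrier plus 11.9 kcal/mol, margin 1.7 kcal/mol: enough in at least four of five counted reactions. 20.0 kcal/mol plus 11.9 kcal/mol makes 31.9 kcal/mol; computed: 31.4 kcal/mol; the gap, 0.5 kcal/mol, lies inside the margin.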